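In the reactant `CC(C)(C)[CH2:8][C:3](=O)[CH:7]=[N+:9]=[N-:4]`, a tert-butyl group stands on the methylene carbon C8, and C8 is bonded to the carbonyl carbon C3. The other neighbour of C3 is C7, a carbon that bears one hydrogen and the diazo group. In that group the inner nitrogen N9 carries a formal positive charge and the terminal nitrogen N4 a formal negative charge, so the molecule as a whole is neutral. The step as drawn is `CC(C)(C)[CH2:8][C:3](=O)[CH:7]=[N+:9]=[N-:4]>>CC(C)(C)[CH2:8][CH:7]=[C:3]=O.[N:9]#[N:4]`. As drawn, from left to right, this step is a Wolff rearrangement. Two bonds break in this step, C8-C3 and C7-N9, and one new bond forms, C8-C7. The methylene carbon C8 changes its partner: it leaves the carbonyl carbon C3 and ends on C7, the carbon that held the diazo group, and it takes its two hydrogens and the tert-butyl group along. The two nitrogen atoms N9 and N4 leave C7 as dinitrogen `[N:9]#[N:4]`; N9-N4, drawn as a double bond in the reactant, is a triple bond there. C3-C7, drawn as a single bond in the reactant, rises to a double bond. What is new in the product `CC(C)(C)[CH2:8][CH:7]=[C:3]=O` is a ketene unit: C3 bears two double bonds, one to oxygen and one to C7, and no other substituent, while C7 bears the hydrogen and the new bond to the methylene carbon. The geometries come from B3LYP-D3(BJ)/def2-SVP; the barriers, electronic energies in the gas phase, count from the reactant at its lowest located minimum. From M06-2X/def2-TZVP to ωB97M-V/def2-TZVP this step's barrier goes from 37.5 kcal/mol to 33.4 kcal/mol: by -4.1 kcal/mol. In its class, 101 steps computed alike, the same change comes to -4.0 kcal/mol in the median and to between -4.3 kcal/mol and -3.7 kcal/mol in eight of ten: this step lies inside that span. Add the class's median to a barrier at M06-2X/def2-TZVP: in eight of ten or more of these steps the sum lay within 0.3 kcal/mol of the barrier at ωB97M-V/def2-TZVP; on a next step of the class allow for as much. For this step the sum is 33.5 kcal/mol and the barrier at ωB97M-V/def2-TZVP 33.4 kcal/mol: 0.1 kcal/mol apart, within the allowance; without the median added the miss is 4.1 kcal/mol; this step is one of the 101 steps counted.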